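Student: In `[H]/N=[C:5](\C)[CH:3](C)[C:8](=O)[OH:9]>>C[CH:3]=[C:8]=O.[H]/N=[C:5](/C)[OH:9]`, which bonds change, and how far has each come at the saddle point?

Tutor: Read the drawing of the reactant, `[H]/N=[C:5](\C)[CH:3](C)[C:8](=O)[OH:9]`, before anything else. C3 is a saturated carbon that carries a methyl group, one hydrogen and two carbon neighbours, C5 and C8. C5 is the imine carbon, doubly bonded to a nitrogen that bears a hydrogen, and it has a methyl group of its own. C8 is the carboxyl carbon, with its carbonyl oxygen and the hydroxyl oxygen O9.

Now set the products beside it: `C[CH:3]=[C:8]=O` and `[H]/N=[C:5](/C)[OH:9]`. O9 keeps its hydrogen but sits on C5, so C5-O9 forms. C3-C5 breaks, and C8-O9 breaks. C3-C8 rises to a double bond. The four atoms C3, C5, O9 and C8 make up a ring of four at the transition state.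

What would one say with the structures alone? A forecaster who saw no numbers reasoned that orbitals in so small a ring should overlap poorly. It thought that the reactant would have nothing stored to release. The forecaster judged that two strong single bonds would be traded for one new bond and a cumulated double bond, and it expected a demanding climb from that. On the geometry, the forecaster argued that the ketene fragment would be stabilised only once C3 had given up its hold on C5. It reasoned that positive character building on C5 from that cleavage should be what draws O9 in. The carbon-carbon bond was therefore expected to be stretched and the further along of the two, while the new carbon-oxygen contact was expected to be still long.

Turn to the saddle point itself. The calculation gives lengths of 1.88 Å for C5-O9 and 2.54 Å for C3-C5 and 1.57 Å for C8-O9 at the transition state. For the new bond, the forecast of 1.85 Å for C5-O9 came out 0.03 Å too short, which counts as a hit. For the breaking carbon-carbon bond, the forecast of 2.15 Å for C3-C5 came out 0.39 Å too short.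

Lengths of different kinds of bond are awkward to set against each other, and bond orders help here. A word on terms: by bond order is meant the Wiberg bond order in the IAO basis, by charge the IAO charge, at B3LYP-D3(BJ)/def2-SVP on the data set's geometries. On how far each has come: C3-C5 stands at 82% of its change in bond order at the transition state, and C5-O9 stands at 37% of its change in bond order. On which of these two is further along: the blind forecast that C3-C5 would be further along than C5-O9 at the transition state holds: at the transition state, C3-C5 is further along than C5-O9. The other breaking bond gets the same question, and the calculation finds that C8-O9 stands at 37% of its change in bond order at the transition state. Within the pair of breaking bonds, at the transition state, C8-O9 is less advanced than C3-C5, because the bond order of C3-C5 at the transition state, 0.17, is smaller than that of C8-O9, 0.68. The bond that stays, between C3 and C8, shows a bond order of 1.43 for C3-C8 at the transition state. Over the whole ring, the three forming and breaking bonds have made 52% of their change in bond order on average, and this is a central transition state.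

Did C5 turn positive where its bond to C3 has thinned? The calculation puts 0.35 e on C5 at the transition state and -0.33 e on C3.

Only now the energies, and their convention comes with them: the level is B3LYP-D3/TZVP in the gas phase and the energies are given in electronic energy, unless something else is named; a barrier is counted from the reactant as the data set optimised it on its own. The energies are the RGD1 data set's own, at B3LYP-D3/TZVP; the set assigned the saddle point to this reaction with a trained classifier and reports no path followed from it at a DFT level; bond orders and charges are ours, at B3LYP-D3(BJ)/def2-SVP on the data set's geometries. The calculation gives a barrier of 75.6 kcal/mol in electronic energy at B3LYP-D3/TZVP in the gas phase (above the reactant as the data set optimised it on its own). Held against that number, the blind forecast of 52.0 kcal/mol for the barrier in electronic energy at B3LYP-D3/TZVP in the gas phase (above the reactant as the data set optimised it on its own) came out 23.6 kcal/mol too low. For the two sides of the equation the calculation gives a reaction energy of 29.5 kcal/mol in electronic energy at B3LYP-D3/TZVP in the gas phase (between the molecules of the two sides, each as the data set optimised it on its own). For the way back, ketene and imidic acid face a reverse barrier of 46.0 kcal/mol in electronic energy at B3LYP-D3/TZVP in the gas phase (above the separate products, each as the data set optimised it on its own).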